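`Cc1ccc(/[CH:2]=[CH:1]/[C:7](C)(C)[S:4][C:6]#[N:8])cc1>>Cc1ccc([C@H:2]([CH:1]=[C:7](C)C)[N:8]=[C:6]=[S:4])cc1`

`C[C:7](C)(/[CH:1]=[CH:2]/c1c(F)c(F)c(F)c(F)c1F)[S:4][C:6]#[N:8]>>C[C:7](C)=[CH:1][C@@H:2](c1c(F)c(F)c(F)c(F)c1F)[N:8]=[C:6]=[S:4]`

The two reactions drawn here belong to one class: read from left to right, each is a [3,3]-sigmatropic rearrangement of an allylic cyanate or thiocyanate to an isocyanate or isothiocyanate.

The single change between the two structures is the aryl group on C2: the 4-methylphenyl member carries a 4-methylphenyl ring there, the pentafluorophenyl member a pentafluorophenyl ring. The rest of the two molecules is drawn alike. Each reactant is an allylic thiocyanate. C2 is an alkene carbon, double-bonded to C1, and C1 is joined to C7, a saturated carbon with two methyl groups. C7 also holds the sulfur S4, which is bonded to C6, and C6 is triply bonded to the nitrogen N8. In both members the new bond N8-C2 forms and the bond S4-C7 breaks in the same step. In that step C1-C2 drops to a single bond and C7-C1 rises to a double bond. Within the thiocyanate unit, N8-C6 drops to a double bond and C6-S4 rises to a double bond. At the transition state the reacting atoms N8, C6, S4, C7, C1 and C2 form a ring of six atoms. The changed group stands directly on C2, an atom that gains a bond, and its own ring atoms lie outside that ring of six. The products are allylic isothiocyanates, with C2 as a stereocentre bearing the aryl group, a hydrogen and N8.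

No structure is optimised anew for the other kind of energy: geometries and harmonic frequencies are those of B3LYP-D3(BJ)/def2-SVP; at 1.0 kcal/mol or less a gap counts as too close to call; the two barriers have the same kind of zero: the reactant at its lowest located minimum; every barrier below is computed at B3LYP-D3(BJ)/def2-SVP in the gas phase; 298.15 K and 1 atm, ideal gas, are the conditions of the free energies. In electronic energy, the 4-methylphenyl member has a barrier of 13.3 kcal/mol and the pentafluorophenyl member one of 14.9 kcal/mol; between the two lies a gap of 1.6 kcal/mol, the 4-methylphenyl member being the lower. In free energy the barrier is 13.5 kcal/mol for the 4-methylphenyl member and 14.6 kcal/mol for the pentafluorophenyl member: the 4-methylphenyl member has the lower barrier, by 1.1 kcal/mol. The 4-methylphenyl member's barrier moves by +0.2 kcal/mol from electronic energy to free energy, the pentafluorophenyl member's by -0.3 kcal/mol; taken as the pentafluorophenyl member's barrier less the 4-methylphenyl member's, the gap is +1.6 kcal/mol in electronic energy and +1.1 kcal/mol in free energy, a move of 0.5 kcal/mol. Across 209 counted pairs of 152 reactions in this class, the same change of the kind of energy moves a barrier by 0.6 kcal/mol in the median and a pair's gap by 0.4 kcal/mol, sizes without sign; eight of ten gaps move by 1.1 kcal/mol or less; the order that is called in electronic energy, in 143 pairs, stands in free energy in 127, is turned round in none and is too close to call in 16; this pair is among those counted. When a further pair of the class is taken up, what the gap is in electronic energy serves as the estimate in free energy, and eight of ten stay within 1.1 kcal/mol of that; the barriers themselves move somewhat further: 0.6 kcal/mol in the median against 0.4 kcal/mol, less than twice as far; the 1.1 kcal/mol comes from the spread of the gaps' moves and says nothing of the error of the harmonic treatment. This pair's own move of the gap, 0.5 kcal/mol, lies within the 1.1 kcal/mol that covers eight cases of ten; and the order stands: the lower barrier is the 4-methylphenyl member's in electronic energy and in free energy.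

How often such an estimate holds was counted on some computed cases of the class; for further cases it may hold less often.

Outside that comparison, on the same geometries, the more reliable ωB97M-V/def2-TZVP gives electronic barriers of 22.2 kcal/mol for the 4-methylphenyl member and 24.1 kcal/mol for the pentafluorophenyl member.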